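Bonds to make and break, read straight off the drawing: `CCC(=O)c1ccc(/[N:2]=[C:1](\C)[N:3]=[N+:7]=[N-:5])cc1>>CCC(=O)c1ccc(-[n:2]2[c:1](C)[n:3][n:7][n:5]2)cc1`. One bond has to be made, N2-N5. No bond is cut outright: all three azide nitrogens stay on the molecule. The other changes are changes of bond order. With the product ring written in alternating single and double bonds, N2-C1, the double bond of the reactant, drops to a single bond. C1-N3, drawn single in the reactant, gains double-bond character in the same step, and N3-N7 drops from a double to a single bond. N7-N5 is drawn double on both sides of the arrow.

Now walk along the reactant. The benzene ring carries two groups opposite each other: a ketone with an ethyl arm, and N2. N2 is joined to C1 by the double bond, and C1 holds a methyl group and N3. The aryl ring and N3 stand on opposite sides of that double bond as drawn. From N3 the azide runs on through N7, which has the formal plus charge, to N5, which has the formal minus charge. So the chain N2, C1, N3, N7, N5 has a nitrogen at each end, and joining those two ends closes a ring.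

The product is a tetrazole: a five-membered ring of four nitrogens and one carbon, with the aryl ring on N2 and the methyl group on C1. Going round, its ring atoms are N2, C1, N3, N7, N5. Reactant and product hold the same atoms, so this is an isomerisation. How high is the saddle point for closing N2-N5?

Each number in a solvent rests on single points at the gas-phase geometries, in electronic energy at B3LYP-D3(BJ)/def2-SVP, and is set against the gas phase; the barrier is counted from the minimum at the reactant end of the path; up to 0.5 kcal/mol counts as about the same. For this ring closure the calculation gives a barrier of 14.6 kcal/mol in the gas phase. Acetonitrile lowers the barrier by 0.4 kcal/mol in the conductor-like model and lowers it by 1.2 kcal/mol in SMD: the first counts as about the same as in the gas phase. N5 is the open end of the azide chain in the reactant and a ring atom bonded to N2 in the product. Toluene lowers the barrier by 0.2 kcal/mol in the conductor-like model and lowers it by 0.9 kcal/mol in SMD: the first counts as about the same as in the gas phase. The methyl group stays on C1 through the step. Between the two solvents in the conductor-like model the barrier differs by 0.2 kcal/mol, which counts as about the same. The ketone and the benzene ring are drawn the same on both sides of the arrow. Charges are IAO charges. The labelled atoms are C1, N2, N3, N5 and N7 of the chain as drawn, and the bonds that change at them are N2-N5, which forms, and N2-C1, C1-N3 and N3-N7, which change in drawn bond order; N7-N5 stays double with the ring written in alternating bonds, but changes in its computed bond order. Signs aside, the labelled atoms bear 0.26 e less charge at the transition state than at the reactant end of the path. Take 100 steps computed alike whose labelled atoms bear over 0.10 e less charge, signs aside, at the transition state: acetonitrile in the conductor-like model lowers the barrier in 31 of them, leaves it about the same in 36 and raises it in 33; this step is among the 36 with about the same barrier; in SMD acetonitrile lowers this step's barrier.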